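What happens to this molecule, and how high is the barrier of its step?

Let us begin with what sits at the reacting atoms in the reaction as drawn: `C1C[C:5]([CH3:8])=[C:3]([CH-:2][N+:4]#[C:7]C2CC2)C1>>C1C[C:5](=[CH2:8])/[C:3](=[CH:2]\[N:4]=[CH:7]\C2CC2)C1`. The step drawn here, read from left to right, is a [1,6] shift of hydrogen from a methyl group, cis to the dipole on the far carbon of the vinyl group, to the nitrile carbon of a C-vinyl nitrile ylide, giving a 2-azatriene.

The reactant is built on a five-membered carbocycle with one ring double bond, C5-C3. C5 bears the methyl group, whose carbon C8 holds H8 and two further hydrogens. C3 bears C2, a carbon with one hydrogen and the formal negative charge. C2 is joined to N4, which carries the formal positive charge and a triple bond to C7, and C7 bears a cyclopropyl group and no hydrogen.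

H8-C8 breaks and H8-C7 forms. In the same step C8-C5 rises to a double bond, C3-C2 rises to a double bond, and C5-C3 drops to a single bond. The product is neutral: the ring now carries two exocyclic double bonds, one to the methylene end C8 and one to C2, and C7 bears the former H8 and the cyclopropyl group and is doubly bonded to nitrogen.

In this class one molecule passes through the saddle point; its barriers here are measured from the reactant at its lowest located minimum, at B3LYP-D3(BJ)/def2-SVP, gas phase, on that level's own geometries and harmonic frequencies. A barrier with zero-point energy is the electronic barrier plus the change in the energy that vibrations retain at absolute zero. The correction of -2.2 kcal/mol carries this step's electronic barrier, 15.1 kcal/mol, to the barrier with zero-point energy, 12.9 kcal/mol. Counted over 166 of the class's steps, the correction has a median of -2.2 kcal/mol; the middle four fifths reach from -2.5 kcal/mol to -2.0 kcal/mol; the step told here lies inside that range. Expect a further step's barrier with zero-point energy to be its electronic barrier less 2.2 kcal/mol, with a margin of 0.3 kcal/mol, as in at least four of five counted steps of the class. Applied here the rule yields 12.9 kcal/mol, the calculation 12.9 kcal/mol; that leaves 0.0 kcal/mol, which is inside the margin.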